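`[CH:4]#[N+:2][S-:3].C[C:1](C)=[N:8]CC#N>>C[C:1]1(C)[S:3][N:2]=[CH:4][N:8]1CC#N`

`FC(F)(F)[C:4]#[N+:2][S-:3].C[C:1](C)=[N:8]CC#N>>C[C:1]1(C)[S:3][N:2]=[C:4](C(F)(F)F)[N:8]1CC#N`

The two reactions shown share their class: either one, taken from left to right as drawn, is a 1,3-dipolar cycloaddition of a nitrile sulfide to an imine.

The hydrogen member and the trifluoromethyl member have the same imine on the left-hand side: C1 carries two methyl groups and a double bond to N8, and N8 carries a cyanomethyl group. Beside it stands the nitrile sulfide, a chain of C4, N2 and S3, with a triple bond between C4 and N2, a positive formal charge on N2 and a negative one on S3. The right-hand side of each reaction is one molecule, built on a five-membered ring of C1, S3, N2, C4 and N8. It has two bonds that the left-hand side lacks: C4-N8 forms and S3-C1 forms. No bond is lost outright; C4-N2 drops to a double bond and N8-C1 drops to a single bond. The formal charges on N2 and S3 are gone. The one group that is changed is a hydrogen atom in the hydrogen member and a trifluoromethyl group in the trifluoromethyl member. On both sides it is bonded directly to C4, an atom whose bonds change. On the left-hand side its only other neighbour is N2; on the right-hand side its neighbours are N2 and N8, in the ring.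

Neither the level nor the medium changes: each number is a reaction energy at B3LYP-D3(BJ)/def2-SVP in the gas phase; which member has the lower, that is the more negative, reaction energy is said only for differences above 1.0 kcal/mol; both reaction energies are defined alike: the difference between the separate, relaxed molecules of the two sides, with the left-hand side subtracted; reactants and products keep the structures optimised at B3LYP-D3(BJ)/def2-SVP, where their harmonic frequencies are computed as well; the conditions behind a free energy are an ideal gas at 1 atm for each molecule, and 298.15 K; where two molecules become one, the free motion of two is traded for vibration in one, and the entropy so lost puts the reaction energy in free energy above the electronic one.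

In electronic energy the hydrogen member shows a reaction energy of -43.4 kcal/mol, the trifluoromethyl member one of -48.6 kcal/mol: a difference of 5.2 kcal/mol, and the trifluoromethyl member lies lower.

For the reaction energy in free energy the calculation returns -26.6 kcal/mol for the hydrogen member and -29.9 kcal/mol for the trifluoromethyl member: the trifluoromethyl member is lower in reaction energy by 3.3 kcal/mol.

The trifluoromethyl member's reaction energy less the hydrogen member's equals the energy of an exchange on paper, in which the trifluoromethyl member's reaction runs forwards and the hydrogen member's backwards.

The step from electronic energy to free energy changes the reaction energy of the hydrogen member by +16.8 kcal/mol and that of the trifluoromethyl member by +18.7 kcal/mol: the difference goes from -5.2 kcal/mol to -3.3 kcal/mol, a change of 1.9 kcal/mol.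

Within the class (71 counted pairs from 58 reactions), the median shift of a reaction energy is 17.4 kcal/mol in size, the median change of a difference 0.6 kcal/mol; eight in ten differences change by 1.9 kcal/mol or less; a lower member is named in electronic energy in 54 pairs; in free energy that member stays lower in 49, gives way in none, and the call is too close in 5; this pair was itself counted for the class.

For a pair of the class that was not counted, take the difference in free energy to be its value in electronic energy: within 1.9 kcal/mol of that value eight times out of ten; of the 54 ranked pairs the ranking survives in 49; for a single reaction energy the median shift is 17.4 kcal/mol: at least twice a difference's 0.6 kcal/mol; agreement between the two settings is counted; the accuracy of the harmonic treatment is a separate matter.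

The rule, applied to this pair, misses by 1.9 kcal/mol, within the 1.9 kcal/mol allowed; and the trifluoromethyl member keeps the lower reaction energy from electronic energy to free energy.

How often such an estimate holds was counted on some computed cases of the class; for further cases it may hold less often.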